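Student: Looking at `C[O:9][C:2]Cl.CC(C)(C)[SiH:8](C)C>>CC(C)(C)[Si:8](C)(C)[C@@H:2](Cl)[O:9]C`, which bonds have to be made and broken, and what does each molecule look like on the two sides?

Tutor: C2-Si8 and C2-H8 have to be made, and Si8-H8 has to be broken. As drawn, from left to right, this step is an insertion of a singlet carbene into the Si-H bond of a hydrosilane.

Start on the left, where two separate molecules stand. The carbene `C[O:9][C:2]Cl` has a carbon, C2, that bears two substituents: a chlorine atom and the oxygen O9. O9 in turn carries a methyl group, and C2 has no hydrogen on it. The hydrosilane `C[SiH:8](C)C(C)(C)C` has a silicon, Si8, with four groups on it: the hydrogen H8, two methyl groups and a tert-butyl group.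

On the right stands one molecule, `C[O:9][C@H:2](Cl)[Si:8](C)(C)C(C)(C)C`, and it holds every atom of the two reactants. Its C2 carries four different substituents: the chlorine atom, O9 with its methyl group, Si8 and H8. The drawing gives this stereocentre one definite configuration. H8 passes from Si8 to C2, and C2 takes its place on Si8. Si8 in the product bears C2, the two methyl groups and the tert-butyl group.

One set of geometries, optimised at B3LYP-D3(BJ)/def2-SVP, serves both levels; electronic energies in the gas phase are used throughout; reaction energies are differences between the separate, relaxed molecules of the two sides. This step's reaction energy is -59.0 kcal/mol at B3LYP/def2-SVP and -66.8 kcal/mol at B3LYP-D3(BJ)/def2-SVP; that is a shift of -7.8 kcal/mol. For this class (41 counted steps), the shift has a median of -6.8 kcal/mol, eight of ten from -7.8 kcal/mol to -5.0 kcal/mol; not among those counted, this step lies at the lower end of that span. Given a further step of the class, the class's rule gives that step's reaction energy at B3LYP-D3(BJ)/def2-SVP as the one at B3LYP/def2-SVP less 6.8 kcal/mol; 1.8 kcal/mol is the margin (how far that span reaches from its median); such a margin covers the move from one level to the other and says nothing of the error left at the second. For this step the rule yields -59.0 kcal/mol less 6.8 kcal/mol, that is -65.8 kcal/mol; at B3LYP-D3(BJ)/def2-SVP the calculation gives -66.8 kcal/mol; the two values lie 1.0 kcal/mol apart, inside the margin; if the 6.8 kcal/mol is left out, the gap comes to 7.8 kcal/mol.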